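Notes on the tetraene closure, for later me.

Structures first: `C[C:9](/[CH:4]=[CH:8]\[CH:3]=[C:11](\OC(F)(F)F)[CH:7]=[CH2:1])=[CH2:2]>>C/[C:9]1=[CH:4]/[CH:8]=[CH:3]\[C:11](OC(F)(F)F)=[CH:7]/[CH2:1][CH2:2]1`.

What sits on the reacting atoms? C1 and C2 are the two ends of the chain, and each is a bare methylene end. C1 is joined to C7, which carries one hydrogen. C2 is joined to C9, and C9 carries a methyl group. The trifluoromethoxy group stands on C11, the neighbour of C7. Between C11 and C9 the chain runs through C3, C8 and C4, each with one hydrogen.

Which bonds have to change? C1-C2 forms and joins the two methylene ends. C1-C7 drops to a single bond, as do C11-C3, C8-C4 and C9-C2. C7-C11 rises to a double bond, as do C3-C8 and C4-C9. The product is an eight-membered ring, with the methyl and trifluoromethoxy groups still in place.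

As drawn, from left to right, this step is an 8 pi electrocyclic ring closure of an octatetraene.

The barrier is counted from the lowest conformer of the tetraene; the reactant end of the computed path is a coiled form of the chain that lies above that conformer, so the small height over that end is not the barrier of the reaction.

Open questions for this step. How high is the saddle point? What becomes of that height when the zero of the count moves? And how far does it shift between levels on the same structures?

Convention for these notes: the level is ωB97M-V/def2-TZVP//B3LYP-D3(BJ)/def2-SVP in the gas phase, the energies are given in electronic energy and a barrier is counted from the reactant at its lowest located minimum, unless something else is named.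

The calculation assigns the closure a 13.7 kcal/mol barrier at ωB97M-V/def2-TZVP//B3LYP-D3(BJ)/def2-SVP in the gas phase, in electronic energy, above the reactant at its lowest located minimum.

Next, the starting point of the count. The reactant end of the path is a zero of its own. Here the closure has a 5.7 kcal/mol barrier at ωB97M-V/def2-TZVP//B3LYP-D3(BJ)/def2-SVP in the gas phase, in electronic energy, above the minimum at the reactant end of the path.

Now the levels. What does each one give on the same structures?

Keeping the structures of the saddle point and of the minima on both sides as B3LYP-D3(BJ)/def2-SVP gave them, the barrier in electronic energy above the reactant at its lowest located minimum in the gas phase is 10.6 kcal/mol at B3LYP-D3(BJ)/def2-SVP, 11.4 kcal/mol at B3LYP-D3(BJ)/def2-TZVP, 9.7 kcal/mol at PBE0-D3(BJ)/def2-SVP, 12.5 kcal/mol at ωB97X-D/6-311+G(d,p) and 13.7 kcal/mol at ωB97M-V/def2-TZVP.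

Each one can also be set against the level of the geometry. With a change of basis set alone, from B3LYP-D3(BJ)/def2-SVP to B3LYP-D3(BJ)/def2-TZVP//B3LYP-D3(BJ)/def2-SVP the barrier, counted from the reactant at its lowest located minimum, moves by 0.8 kcal/mol: the two values count as about the same; both barriers are in electronic energy in the gas phase.

With a change of functional, from B3LYP-D3(BJ)/def2-SVP to PBE0-D3(BJ)/def2-SVP//B3LYP-D3(BJ)/def2-SVP the barrier, counted from the reactant at its lowest located minimum, moves by 0.9 kcal/mol: the two values count as about the same; both barriers are in electronic energy in the gas phase.

With functional and basis set both changed, from B3LYP-D3(BJ)/def2-SVP to ωB97X-D/6-311+G(d,p)//B3LYP-D3(BJ)/def2-SVP the barrier, counted from the reactant at its lowest located minimum, rises by 1.9 kcal/mol; both barriers are in electronic energy in the gas phase.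

Where does the step lead?

The closure has a -26.4 kcal/mol reaction energy at ωB97M-V/def2-TZVP//B3LYP-D3(BJ)/def2-SVP in the gas phase, in electronic energy, between the minima at the two ends of the path.

It has a -23.5 kcal/mol reaction energy at B3LYP-D3(BJ)/def2-SVP in the gas phase, in electronic energy, between the minima at the two ends of the path.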